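Reading `C[Si](C)(C)C[C:7]([C:3](C)=[CH2:8])=[N+:2]=[N-:6]>>C[Si](C)(C)C[C:7]1=[C:3](C)[CH2:8][N:6]=[N:2]1` from the left: the diazo carbon C7 carries a methylene with a trimethylsilyl group on it, and its neighbour C3 carries a methyl group and a double bond to the terminal methylene C8. The step drawn here, read from left to right, is a 1,5-electrocyclisation of a vinyldiazo compound to a 3H-pyrazole. Worth noting for later: the reactant is an open chain of five heavy atoms, C8, C3, C7, N2, N6, with a formal plus on the central nitrogen N2 and a formal minus on the terminal nitrogen N6. C8 has two hydrogens and C3 as its only carbon neighbour. The one new bond in the drawing is C8-N6, joining the two ends of that chain. C8-C3 drops to a single bond, C3-C7 rises to a double bond, and C7-N2 drops to a single bond. What comes out is a neutral five-membered ring: C8 is now a ring methylene bonded to N6, the ring's carbon-carbon double bond links the methyl-bearing C3 to the silylmethyl-bearing C7, and the two nitrogens stand doubly bonded to each other. On geometries from B3LYP-D3(BJ)/def2-SVP throughout: electronic energies in the gas phase, with barriers from the reactant at its lowest located minimum. This step's barrier is 24.3 kcal/mol at B3LYP-D3(BJ)/def2-SVP and 24.4 kcal/mol at B3LYP-D3(BJ)/def2-TZVP: it moves by +0.1 kcal/mol. In its class the 99 steps computed alike have a median move of +0.1 kcal/mol; between -0.5 kcal/mol and +0.4 kcal/mol fall eight of ten moves: this step lies inside that span. In the median the class hardly moves, by +0.1 kcal/mol: what matters is the allowance; what carries over to a next step computed alike is the barrier at B3LYP-D3(BJ)/def2-SVP plus the class's median, with an allowance of 0.6 kcal/mol, as an estimate of the barrier at B3LYP-D3(BJ)/def2-TZVP: of the steps counted, eight of ten or more bear that out. Left as it stands, this step's 24.3 kcal/mol at B3LYP-D3(BJ)/def2-SVP lies 0.1 kcal/mol from its barrier at B3LYP-D3(BJ)/def2-TZVP; the sum comes to 24.4 kcal/mol with the median, 0.0 kcal/mol away: within the allowance. This step is one of the 99 steps counted.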